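`C[C-:2]([CH:7]=[CH2:6])[N+:9]#[C:5]CC#N`

A: Start at C2, the carbon with the negative charge. It carries a methyl group and a vinyl group made of C7 and C6, and it is bonded to N9, which holds the positive charge. N9 is triple-bonded to C5, and C5 bears a cyanomethyl group.

B: So the open end of the vinyl group, C6, and the carbon C5 both sit at the ends of one chain. What does the drawing make of them?

A: Here is the reaction as drawn: `C[C-:2]([CH:7]=[CH2:6])[N+:9]#[C:5]CC#N>>C[C:2]1=[CH:7][CH2:6][C:5](CC#N)=[N:9]1`. C5-C6 forms. C2-C7 rises to a double bond, C7-C6 drops to a single bond, and C5-N9 drops from a triple to a double bond. The product as drawn holds a five-membered ring and carries no formal charges.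

B: What do we call it?

A: As drawn, from left to right, this step is a 1,5-electrocyclisation of a C-vinyl nitrile ylide.

B: One new bond, then. How high is the saddle point on the way there? And which energy, which zero, which level and which medium stand behind the word "barrier"?

A: What follows is electronic energy at ωB97M-V/def2-TZVP on geometries from B3LYP-D3(BJ)/def2-SVP in the gas phase, with each barrier counted from the reactant at its lowest located minimum, wherever nothing else is named. Closure of C5-C6 faces an 11.7 kcal/mol barrier in electronic energy above the reactant at its lowest located minimum at ωB97M-V/def2-TZVP//B3LYP-D3(BJ)/def2-SVP in the gas phase.

B: Keep the structures and change only the level. What does the same saddle point give then?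

A: Level after level on the same structures (the saddle point and the minima on both sides, from B3LYP-D3(BJ)/def2-SVP), the barrier in electronic energy above the reactant at its lowest located minimum in the gas phase reads 14.0 kcal/mol at B3LYP-D3(BJ)/def2-SVP, 13.2 kcal/mol at PBE0-D3(BJ)/def2-SVP, 12.8 kcal/mol at ωB97X-D/6-311+G(d,p), 13.3 kcal/mol at ωB97X-D/def2-TZVP and 11.7 kcal/mol at ωB97M-V/def2-TZVP.

B: Set against the level that made the geometries, what does each replacement come to?

A: For the first replacement, in electronic energy in the gas phase, the change from B3LYP-D3(BJ)/def2-SVP to PBE0-D3(BJ)/def2-SVP//B3LYP-D3(BJ)/def2-SVP moves the barrier, counted from the reactant at its lowest located minimum, by 0.8 kcal/mol: the two values count as about the same. For the second, in electronic energy in the gas phase, the change from B3LYP-D3(BJ)/def2-SVP to ωB97X-D/6-311+G(d,p)//B3LYP-D3(BJ)/def2-SVP lowers the barrier, counted from the reactant at its lowest located minimum, by 1.2 kcal/mol. For the third, in electronic energy in the gas phase, the change from B3LYP-D3(BJ)/def2-SVP to ωB97X-D/def2-TZVP//B3LYP-D3(BJ)/def2-SVP moves the barrier, counted from the reactant at its lowest located minimum, by 0.7 kcal/mol: the two values count as about the same.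

B: The reactant carries two formal charges, and the product carries none. Does the barrier move once a continuum solvent surrounds the molecule?

A: Take one solvent to begin with: the barrier, counted from the reactant at its lowest located minimum, moves by 0.4 kcal/mol on the way from the gas phase into a conductor-like polarizable continuum model of acetonitrile, at B3LYP-D3(BJ)/def2-SVP, in electronic energy: the two values count as about the same. With its second model, the barrier, counted from the reactant at its lowest located minimum, moves by 0.2 kcal/mol on the way from the gas phase into the SMD (solvation model based on density) continuum model of acetonitrile, at B3LYP-D3(BJ)/def2-SVP, in electronic energy: the two values count as about the same. In the other solvent, the barrier, counted from the reactant at its lowest located minimum, moves by 0.2 kcal/mol on the way from the gas phase into a conductor-like polarizable continuum model of toluene, at B3LYP-D3(BJ)/def2-SVP, in electronic energy: the two values count as about the same. With the second model of that one, the barrier, counted from the reactant at its lowest located minimum, moves by 0.5 kcal/mol on the way from the gas phase into the SMD (solvation model based on density) continuum model of toluene, at B3LYP-D3(BJ)/def2-SVP, in electronic energy: the two values count as about the same.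

B: That leaves the other end of the path. What energy separates the open chain from the closed ring?

A: The step shows a -43.6 kcal/mol reaction energy in electronic energy between the minima at the two ends of the path at B3LYP-D3(BJ)/def2-SVP in the gas phase. The ring closure carries a -51.7 kcal/mol reaction energy in electronic energy between the minima at the two ends of the path at ωB97M-V/def2-TZVP//B3LYP-D3(BJ)/def2-SVP in the gas phase.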